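`COC(=O)[N:4]=[N+:1]=[N-:7].C/[CH:6]=[CH:9]/C`

What does replacing the methyl group on C9 of the alkene by a methoxy group do to the barrier and the transition state of its addition to an azide?

Both reactions share the same azide, `COC(=O)[N:4]=[N+:1]=[N-:7]`, with the ester group on N4 and the nitrogen chain N4, N1, N7. Both alkenes also carry the same methyl group on C6. In both, two bonds form, N4-C6 and N7-C9, and the C6-C9 and N1-N4 bonds each drop to a single bond. A ring of five atoms closes: N4, N1, N7, C9 and C6. The methyl member is `COC(=O)[N:4]=[N+:1]=[N-:7].C/[CH:6]=[CH:9]/C>>COC(=O)[N:4]1[N:1]=[N:7][C@H:9](C)[C@H:6]1C`, and the methoxy member is `COC(=O)[N:4]=[N+:1]=[N-:7].CO/[CH:9]=[CH:6]/C>>COC(=O)[N:4]1[N:1]=[N:7][C@@H:9](OC)[C@@H:6]1C`.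

The one change sits on C9, an atom that gains a bond. C6, its neighbour, gains the other new bond. That leaves three open questions. How high is the barrier in each member? Does the change at C9 touch N7-C9 alone, or N4-C6 as well? Where does each reaction end?

The barrier comes first. What follows is electronic energy at ωB97M-V/def2-TZVP on geometries from B3LYP-D3(BJ)/def2-SVP in the gas phase, with each barrier counted from the separated molecules, wherever nothing else is named. In the calculation, going from the methyl member to the methoxy member raises the barrier in electronic energy above the separated molecules at ωB97M-V/def2-TZVP//B3LYP-D3(BJ)/def2-SVP in the gas phase by 3.2 kcal/mol, from 20.7 kcal/mol to 23.9 kcal/mol. For a second reading of the pair, the barrier in electronic energy above the separated molecules at B3LYP-D3(BJ)/def2-SVP in the gas phase for the methyl member, 13.4 kcal/mol, is lower than that for the methoxy member, 16.0 kcal/mol.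

Now the transition states, starting from the atom that carries the change. For the bond on C9, N7-C9 at the transition state of the methoxy member, 2.23 Å, is longer than that bond at the transition state of the methyl member, 2.16 Å. Then to the bond on the neighbouring carbon, where N4-C6 at the transition state of the methoxy member, 2.16 Å, is shorter than that bond at the transition state of the methyl member, 2.22 Å.

Each member can also be read on its own, with its two new bonds set against each other. N7-C9 at the transition state of the methyl member, 2.16 Å, is shorter than N4-C6, 2.22 Å, while N7-C9 at the transition state of the methoxy member, 2.23 Å, is longer than N4-C6, 2.16 Å.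

Distances are one view of the saddle point, and the electronic structure offers another. By bond order is meant the Wiberg bond order in the IAO basis, at B3LYP-D3(BJ)/def2-SVP. How evenly do the two new bonds change? For the methoxy member, the optimised structure gives a plain answer: N7-C9 and N4-C6 are about equally far along at the transition state of the methoxy member. Set side by side, the two members are about the same in the share of its change in bond order that N4-C6 has made and the share of its change in bond order that N7-C9 has made, all at the transition state. As for the place of the saddle point on the path, the transition state is early in both members.

The reactions end in the rings `COC(=O)N1N=N[C@H](C)[C@H]1C` and `COC(=O)N1N=N[C@@H](OC)[C@@H]1C`. For the energy of the whole reaction, the reaction energy in electronic energy between the separate, relaxed molecules of the two sides at ωB97M-V/def2-TZVP//B3LYP-D3(BJ)/def2-SVP in the gas phase for the methoxy member, -31.9 kcal/mol, is higher than that for the methyl member, -33.4 kcal/mol.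

Do the barrier and the N7-C9 distance go along in this pair?

In this pair the lower barrier in electronic energy above the separated molecules at ωB97M-V/def2-TZVP//B3LYP-D3(BJ)/def2-SVP in the gas phase goes with the shorter N7-C9 distance at the transition state.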